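Question: for the step `Br[C:4]([CH:8]=[CH2:6])=[CH2:7].CCC(=O)/[CH:3]=[CH:5]/C>>CCC(=O)[C@H:3]1[CH2:7][C:4](Br)=[CH:8][CH2:6][C@@H:5]1C`, what does each other level of theory do to the barrier of this one saddle point, and how high is the barrier at each level?

At the saddle point the reacting atoms form a ring of six atoms: C3, C5, C6, C8, C4 and C7. In `[CH2:6]=[CH:8][C:4](=[CH2:7])Br`, C4 carries the bromine and is doubly bonded to C7, while C8 is doubly bonded to C6. In `C/[CH:5]=[CH:3]/C(=O)CC`, C3 carries the propanoyl group, C5 carries the methyl group, and a double bond joins C3 and C5. Two bonds form, C6-C5 and C7-C3. C5-C3 drops to a single bond, C4-C7 drops to a single bond, C6-C8 drops to a single bond, and C8-C4 rises to a double bond. The bromine stays on C4 of the new ring of six carbons in `CCC(=O)[C@H]1CC(Br)=CC[C@@H]1C`. The step drawn here, read from left to right, is a Diels-Alder reaction. The saddle point is endo, with the carbonyl of the propanoyl group s-cis to the reacting C3-C5 double bond.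

The saddle point and the minima on both sides were optimised at one level, and every other level is a single point on those geometries. Here the level is B3LYP-D3(BJ)/def2-SVP in the gas phase, energies are told in electronic energy and a barrier is measured from the separated molecules, save where something else is named. What does going to each other level do to the barrier, and what barrier stands at each?

Take the shifts in turn. With the basis set as the one change, going from B3LYP-D3(BJ)/def2-SVP to B3LYP-D3(BJ)/6-31G(d)//B3LYP-D3(BJ)/def2-SVP, in electronic energy in the gas phase, moves the barrier, counted from the separated molecules, by 0.2 kcal/mol: the two values count as about the same. With the dispersion term as the one change, at B3LYP-D3(BJ)/def2-SVP, in electronic energy, the D3(BJ) dispersion term lowers the barrier, counted from the separated molecules, by 12.6 kcal/mol. With both changes at once, going from B3LYP-D3(BJ)/def2-SVP to B3LYP/6-31G(d)//B3LYP-D3(BJ)/def2-SVP, in electronic energy in the gas phase, raises the barrier, counted from the separated molecules, by 12.5 kcal/mol. Two further levels use another functional, and these two differ from each other in basis set. For the one, going from B3LYP-D3(BJ)/def2-SVP to M06-2X/6-31G(d)//B3LYP-D3(BJ)/def2-SVP, in electronic energy in the gas phase, raises the barrier, counted from the separated molecules, by 2.6 kcal/mol. For the other, going from B3LYP-D3(BJ)/def2-SVP to M06-2X/def2-TZVP//B3LYP-D3(BJ)/def2-SVP, in electronic energy in the gas phase, raises the barrier, counted from the separated molecules, by 6.0 kcal/mol.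

Now the barriers themselves, in the same order of levels. The geometry's own level stands at the head, with an 11.2 kcal/mol barrier at B3LYP-D3(BJ)/def2-SVP in the gas phase, in electronic energy, above the separated molecules. The change of basis set brings an 11.0 kcal/mol barrier at B3LYP-D3(BJ)/6-31G(d)//B3LYP-D3(BJ)/def2-SVP in the gas phase, in electronic energy, above the separated molecules. Next comes a 23.8 kcal/mol barrier at B3LYP/def2-SVP//B3LYP-D3(BJ)/def2-SVP in the gas phase, in electronic energy, above the separated molecules. The calculation then has a 23.7 kcal/mol barrier at B3LYP/6-31G(d)//B3LYP-D3(BJ)/def2-SVP in the gas phase, in electronic energy, above the separated molecules. The pair with the other functional opens with a 13.8 kcal/mol barrier at M06-2X/6-31G(d)//B3LYP-D3(BJ)/def2-SVP in the gas phase, in electronic energy, above the separated molecules. Last stands a 17.2 kcal/mol barrier at M06-2X/def2-TZVP//B3LYP-D3(BJ)/def2-SVP in the gas phase, in electronic energy, above the separated molecules.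

What about the energy of the whole step, in the same order? The geometry's own level gives a -44.2 kcal/mol reaction energy at B3LYP-D3(BJ)/def2-SVP in the gas phase, in electronic energy, between the separate, relaxed molecules of the two sides. The change of basis set brings a -44.6 kcal/mol reaction energy at B3LYP-D3(BJ)/6-31G(d)//B3LYP-D3(BJ)/def2-SVP in the gas phase, in electronic energy, between the separate, relaxed molecules of the two sides. Next comes a -35.1 kcal/mol reaction energy at B3LYP/def2-SVP//B3LYP-D3(BJ)/def2-SVP in the gas phase, in electronic energy, between the separate, relaxed molecules of the two sides. Then stands a -35.5 kcal/mol reaction energy at B3LYP/6-31G(d)//B3LYP-D3(BJ)/def2-SVP in the gas phase, in electronic energy, between the separate, relaxed molecules of the two sides. The pair with the other functional opens with a -50.3 kcal/mol reaction energy at M06-2X/6-31G(d)//B3LYP-D3(BJ)/def2-SVP in the gas phase, in electronic energy, between the separate, relaxed molecules of the two sides. It closes with a -44.0 kcal/mol reaction energy at M06-2X/def2-TZVP//B3LYP-D3(BJ)/def2-SVP in the gas phase, in electronic energy, between the separate, relaxed molecules of the two sides.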